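`C[C:8](C)=[C:5]=O.C[Si](C)(C)[C:1]#[CH:2]>>C[Si](C)(C)[C:1]1=[CH:2][C:5](=O)[C:8]1(C)C`

`C[C:8](C)=[C:5]=O.C[C:1]#[CH:2]>>C[C:8]1(C)[C:5](=O)[CH:2]=[C:1]1C`

As drawn, from left to right, either reaction is a [2+2] cycloaddition of a ketene with an alkyne to a cyclobutenone.

Same in the trimethylsilyl member and the methyl member: the ketene. C8 carries two methyl groups and is double-bonded to C5, and C5 is double-bonded to oxygen. Also the same: the partner is a terminal alkyne, with C1 triple-bonded to C2 and one hydrogen on C2. Two bonds form in both reactions, C8-C1 and C5-C2. No bond is drawn as breaking outright. C8-C5 drops to a single bond. C2-C1 drops to a double bond. The one thing changed is the group on C1. In the trimethylsilyl member, C1 carries a trimethylsilyl group, attached through silicon. In the methyl member, C1 carries a methyl group. Either way the group sits directly on a reacting atom: C1 gains a bond to C8, and C2, its neighbour, bears only hydrogen as a substituent. Each product is a cyclobutenone, a four-membered carbon ring with one ring carbonyl and one ring alkene. In both, C5 is the carbonyl carbon, C8 is the ring carbon with the two methyl groups, and C1 is the alkene carbon that bears the varied group.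

No structure is optimised anew in the solvent model: the geometries are the gas-phase ones; no lower barrier is named where the two lie within 1.0 kcal/mol; electronic energy and the level B3LYP-D3(BJ)/def2-SVP hold for every barrier here; the two barriers have one kind of zero: the separated molecules.

In the gas phase one finds a barrier of 16.9 kcal/mol for the trimethylsilyl member and of 19.8 kcal/mol for the methyl member: the two lie 2.9 kcal/mol apart, and the trimethylsilyl member has the lower barrier.

In a conductor-like polarizable continuum model of toluene the barrier is 16.3 kcal/mol for the trimethylsilyl member and 18.4 kcal/mol for the methyl member: the trimethylsilyl member has the lower one, by 2.1 kcal/mol.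

The change from the gas phase to the conductor-like model of toluene moves the trimethylsilyl member's barrier by -0.6 kcal/mol and the methyl member's by -1.4 kcal/mol: the gap (the methyl member's barrier less the trimethylsilyl member's) goes from +2.9 kcal/mol to +2.1 kcal/mol and so moves by 0.8 kcal/mol.

Over 60 counted pairs, made of 53 reactions of this class, a single barrier moves by a median of 0.9 kcal/mol, the gap of a pair by a median of 0.3 kcal/mol, signs left aside; eight of ten gaps keep within 0.8 kcal/mol; counted over the 50 pairs whose gap is called in the gas phase: the same order in the conductor-like model of toluene in 49, the other order in none, too close to call in 1; the count holds this pair too.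

With a further pair of the class in view, take the gap in the gas phase as the estimate of the gap in the conductor-like model of toluene, usually to within 0.8 kcal/mol; a barrier by itself moves by 0.9 kcal/mol in the median, at least twice as far as a gap (0.3 kcal/mol); these numbers are on the change of medium alone, not on how true the continuum model is.

The gap of this pair moves by 0.8 kcal/mol, which lies within the 0.8 kcal/mol of eight in ten; and the order stands: the lower barrier is the trimethylsilyl member's in the gas phase and in the conductor-like model of toluene.

How often such an estimate holds was counted on some computed cases of the class; for further cases it may hold less often.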